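In `C[CH2:9]/[CH:3]=[N:8]\[C:7](ON)=[CH2:1]>>C[CH2:9][CH2:1][C:7](ON)=[N+:8]=[CH-:3]`, the bond to be made is C9-C1 and the bond to be broken is C9-C3. The steps of one class all share one pattern of changing bonds between the same elements; in this step a carbon-carbon bond forms, a carbon-carbon bond breaks, a carbon-nitrogen single bond becomes a double bond and a carbon-carbon double bond becomes a single bond; the members are steps that start from one molecule, taken from a public data set and computed anew. The class takes in which changing bonds share an atom and leaves out all else in a structure; in size the members go up to 9 non-hydrogen atoms. The reactant is an open-chain molecule without formal charges, and its backbone runs through four atoms: C1, C7, N8 and C3. C1 is a terminal methylene carbon joined to C7 by a double bond. C7 is joined to N8 by a single bond and also bears an aminooxy group, attached through its oxygen atom, whose nitrogen carries two hydrogens. N8 is joined to C3 by a double bond. C3 bears one hydrogen and an ethyl group, attached through the methylene carbon C9. C9 is bonded to C3 in the reactant and to C1 in the product, and these two atoms are the ends of the backbone, with C7 and N8 lying between them. In the same step, C7-C1 drops to a single bond and C7-N8 rises to a double bond. New in the product is a propyl group on C7, made up of C1, C9 and the methyl carbon. N8 now has two double bonds and bears a formal positive charge, while C3, left with one hydrogen, bears a formal negative charge. Measured from the minimum at the reactant end of the path, the two barriers share one level, B3LYP-D3(BJ)/def2-SVP in the gas phase, which also gave geometries and harmonic frequencies; in this class one molecule passes through the saddle point. The zero-point energy is the vibrational energy left at absolute zero; the saddle point's share less the starting point's is added to the electronic barrier. This step's barrier is 88.5 kcal/mol in electronic energy and 85.6 kcal/mol with zero-point energy: a correction of -2.9 kcal/mol. In the 36 steps counted for this class the median correction is -2.8 kcal/mol, four in five from -3.6 kcal/mol to -1.4 kcal/mol; this step's correction lies inside that range. The rule to carry over: electronic barrier less 2.8 kcal/mol gives the barrier with zero-point energy, within 1.4 kcal/mol for at least four in five counted steps. What the median correction gives here, 85.7 kcal/mol, misses the computed 85.6 kcal/mol by 0.1 kcal/mol: inside the margin.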